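The problem as set: take the step `C=[CH:2][C:9](O)(O)[CH2:8][CH2:4]O>>C=[CH:2][CH:8]=[C:9](O)O.O[CH3:4]`. How high is the barrier, and what is the reaction energy between the two ends of the path? The convention for the answer is this: unless something else is named, an energy here is an electronic energy at B3LYP-D3(BJ)/def2-SVP in the gas phase, and a barrier is counted from the minimum at the reactant end of the path.

What has to be known before any energy can be named? To begin with, the bonds. As drawn, H8 sits on C8, and C4 is the hydroxymethyl carbon next to it. C8-H8 breaks, C8-C4 breaks, and C4-H8 forms, so that C4 departs as methanol. The vinyl carbon C2 also changes its place: C9-C2 breaks and C8-C2 forms. C9 keeps its two hydroxyl groups.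

What kind of transition state should one picture? The forecaster reasoned that the vinyl group would straddle C8 and C9 in a bridged shift. It reasoned that C9-C2 should therefore be stretched, though less than the bond to the leaving carbon. The forecaster thought that C8-C4 should be far toward cleavage, since H8 would already be bridging toward C4. For the energy, the forecaster argued that so many bonds reorganising in one poorly aligned motion should be very costly, and it expected the hydroxyl groups and an easy vinyl migration to lower the cost somewhat.

How far is each bond really? One definition is needed: by bond order is meant the Wiberg bond order in the IAO basis, by charge the IAO charge. The optimised saddle point has C4-H8 at 1.18 Å and C8-C2 at 2.22 Å and C8-H8 at 1.49 Å and C9-C2 at 1.53 Å and C8-C4 at 2.49 Å at the transition state. On the methanol side, C8-C4 has covered 75% of the way to its product bond order, and C4-H8 has covered 70% of the way to its product bond order. On the vinyl side, C9-C2 has covered 6% of the way to its product bond order, and C8-C2 has covered 11% of the way to its product bond order. As for the sequence, along the path C8-C4 changes before C9-C2. The bond order of C8-C4 at the transition state, 0.25, is smaller than that of C9-C2, 0.92.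

For the migrating bond, the blind forecast of 1.95 Å for C9-C2 at the transition state came out 0.42 Å too long. The forecast of 2.15 Å for C8-C4 came out 0.34 Å too short.

How high, then, is the climb? The calculation gives a barrier of 99.9 kcal/mol in electronic energy above the minimum at the reactant end of the path at B3LYP-D3(BJ)/def2-SVP in the gas phase. On that height: the blind forecast of 68.0 kcal/mol for the barrier in electronic energy above the minimum at the reactant end of the path at B3LYP-D3(BJ)/def2-SVP in the gas phase came out 31.9 kcal/mol too low.

Answer: a barrier of 99.9 kcal/mol in electronic energy above the minimum at the reactant end of the path at B3LYP-D3(BJ)/def2-SVP in the gas phase; a reaction energy of 11.7 kcal/mol in electronic energy between the minima at the two ends of the path at B3LYP-D3(BJ)/def2-SVP in the gas phase.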